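Begin at the reactant end of the path, before any bond has started to change. Two molecules meet there, and the reaction as drawn is `[BH3-:5][NH3+:4].COC[C:1](c1ccccc1Cl)=[O:2]>>[BH2:5][NH2:4].COC[C@@H:1](c1ccccc1Cl)[OH:2]`.

The step drawn here, read from left to right, is a transfer of two hydrogens from an amine borane to a carbonyl group.

What is the molecule that carries the two hydrogens? It is the amine borane `[BH3-:5][NH3+:4]`, in which boron B5 and nitrogen N4 are joined by a single bond. B5 carries three hydrogens, H5 among them, and is drawn with a formal negative charge. N4 carries three hydrogens, H4 among them, and is drawn with a formal positive charge. The two other hydrogens on each of these atoms stay where they are.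

What receives them? The ketone `COC[C:1](=[O:2])c1ccccc1Cl` does. Its carbonyl carbon C1 is doubly bonded to oxygen O2 and carries no hydrogen. Two groups sit on C1. One is a methoxymethyl group: its methylene carbon is joined directly to C1, that carbon bears the ether oxygen, and the ether oxygen bears a methyl group. The other is a six-membered aromatic carbon ring joined to C1 through one ring carbon. A chlorine stands on the ring carbon adjacent to that one. O2 is bonded to C1 alone.

Which bonds change? Two bonds form, H5-C1 and H4-O2. Two bonds break, B5-H5 and H4-N4. So H5 passes from boron to carbon, and H4 passes from nitrogen to oxygen. Both hydrogens leave neighbouring atoms, B5 and N4, and arrive at neighbouring atoms, C1 and O2. C1-O2 drops to a single bond. B5-N4 is drawn as a single bond on both sides of the arrow.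

What stands at the product end? One product is `[BH2:5][NH2:4]`, in which B5 and N4 each carry two hydrogens and neither atom is drawn with a formal charge. The other is the alcohol `COC[C@H:1]([OH:2])c1ccccc1Cl`. Its C1 bears the former H5, the hydroxyl oxygen O2, the methoxymethyl group and the chlorine-bearing ring, and it is drawn with one configuration. The former H4 sits on O2.

Counted from the complex of the two partners, the energies are electronic, at B3LYP-D3(BJ)/def2-SVP in the gas phase; how far a bond has come is measured by the share made of its change in Wiberg bond order from end to end of the path. The step has a barrier of 12.0 kcal/mol and a reaction energy of -16.4 kcal/mol. At the saddle point H4-O2 measures 1.43 Å (bond order 0.25), H5-C1 measures 1.40 Å (bond order 0.40), H4-N4 measures 1.12 Å (bond order 0.64) and B5-H5 measures 1.36 Å (bond order 0.52).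

At the saddle point the four forming and breaking bonds have come 37% of their way on the mean; its class, 97 steps computed alike, has a median of 38%, with eight of ten from 35% to 41%: this step lies inside that span. Cut in two at their median reaction energy, -15.3 kcal/mol, these steps stand so: the more downhill half has its saddle points at a median of 38%, the other half at 39%: within a point of each other: in this class the two halves do not part; this step is of the more downhill half. Over 87 classes computed alike the classes' saddle points lie at a median of 27% in the most downhill third of the classes, by their median reaction energies (-107.9 kcal/mol to -31.5 kcal/mol), of 39% in the middle third and of 51% in the third at the uphill end (-9.5 kcal/mol to +39.7 kcal/mol); this step's class, at -15.3 kcal/mol, stands in the middle third; for related steps textbooks know this direction, the more downhill the earlier the saddle point, as the Hammond postulate. On a next step of this step's class allow for 3 points to either side of the class's median: eight of ten or more of its steps lie within that.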